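`FC(F)(F)O[C:8]1=[C:5](Cl)[C:2](=[O:6])[C:4](=[O:1])[O:9]1`

On C8 sits a trifluoromethoxy group and on C5 a chlorine atom, while C2 and C4 each carry a carbonyl oxygen, O6 and O1, in the reaction `FC(F)(F)O[C:8]1=[C:5](Cl)[C:2](=[O:6])[C:4](=[O:1])[O:9]1>>[O+:1]#[C-:4].FC(F)(F)O[C:8](=[O:9])[C:5](Cl)=[C:2]=[O:6]`.

As drawn, from left to right, this step is a loss of carbon monoxide from a furan-2,3-dione to an alpha-oxoketene.

What does the reactant look like as a whole? It is one five-membered ring of four carbons and one oxygen, O9. Going round the ring, O9 is bonded to C4, C4 to C2, C2 to C5, C5 to C8, and C8 back to O9. The ring holds one carbon-carbon double bond, C5-C8, with the chlorine atom at one end and the trifluoromethoxy group at the other. The two carbonyl carbons are bonded to each other, and C4 is also bonded to the ring oxygen.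

Which bonds of the ring are lost? Two bonds break, O9-C4 and C4-C2, and both of them end at C4. Of its neighbours, C4 keeps O1 alone. This pair is the carbon monoxide molecule, in which C4-O1 rises to a triple bond, drawn with a negative charge on C4 and a positive charge on O1.

What becomes of the other atoms of the ring? They form an open chain that runs from O6 through C2, C5 and C8 to O9. O9-C8 rises to a double bond, C2-C5 rises to a double bond, and C5-C8 drops to a single bond.

What is new in the larger product? C2 bears double bonds to both O6 and C5, and this is its ketene end. C8 bears O9 as a carbonyl oxygen beside the trifluoromethoxy group, which makes an ester group. The step begins with one molecule and ends with two, and neither of them contains a ring.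

Both barriers count from the reactant at its lowest located minimum, at B3LYP-D3(BJ)/def2-SVP, with geometries and harmonic frequencies of that level, as an ideal gas at 298.15 K and 1 atm; in this class one molecule passes through the saddle point.

A Gibbs free energy of activation adds to the electronic barrier the changes in zero-point energy, thermal enthalpy and, times minus the temperature, entropy.

The barrier goes from 17.9 kcal/mol in electronic energy to 14.7 kcal/mol in free energy: by -3.2 kcal/mol.

One molecule keeps its translation and nearly all its rotation: the entropy term alone comes to -1.3 kcal/mol.

In the 313 reactions counted for this class the median correction is -4.0 kcal/mol, four in five from -4.5 kcal/mol to -3.2 kcal/mol; here it lies at the upper end of that range.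

Among these reactions a correction of -4.0 kcal/mol brought the electronic barrier to the one in free energy, within a margin of 0.8 kcal/mol, in at least four cases in five.

For this reaction the median correction gives 13.9 kcal/mol, the computed barrier 14.7 kcal/mol: a gap of 0.8 kcal/mol, inside the margin.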